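How much does it cost this carbon radical to bond to the methyl acrylate?

I write the step down: `c1c(ccc(Cl)c1NC(=O)[C@H](c1ccc(cc1)Cl)[C@@H](C)C(F)(F)F)[C@H]([CH2:8])C(C)C.[CH2:3]=[CH:6]C(=O)OC>>C(C)(C)[C@H](c1cc(c(Cl)cc1)NC(=O)[C@H](c1ccc(cc1)Cl)[C@@H](C)C(F)(F)F)[CH2:8][CH2:3][CH:6]C(OC)=O`

I read the left side. The substrate carries its unpaired electron on C8, a methylene end. C8 is joined to a carbon that bears an isopropyl group and an aryl ring. That ring holds a chlorine and an amide nitrogen, and the acyl side of the amide carries a second chlorinated aryl ring and a trifluoromethyl group. In the methyl acrylate, C3 is the bare methylene end of the alkene. C6 is the other alkene carbon, and it bears the ester group.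

Now the right side. One bond forms: C8-C3. Nothing breaks. C3-C6 drops to a single bond. In the product the unpaired electron sits on C6, next to the ester group.

The step is an addition of a carbon radical to an alkene bearing an acceptor group.

I turn to the transition state. How close are C8 and C3 there? The computed structure has C8-C3 measuring 2.32 Å in the transition state, against a C8-C3 distance of 1.54 Å in the path's last minimum.

What about the alkene bond? I line up three pictures of it: a C3-C6 distance of 1.33 Å at the reactant end, a C3-C6 distance of 1.35 Å at the transition state and a C3-C6 distance of 1.48 Å at the path's end.

Now I need energies. I fix the terms: barriers count from the complex of both partners, in gas-phase free energy (low modes after Grimme, at 298 K and 1 atm). The source of energies and structures is OrbMol v2, which is a neural network potential.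

How high is the climb? The computation finds a barrier of 12.3 kcal/mol. Only one starting arrangement and conformer of the partners was followed.

And where does the step stop? I write down a -18.6 kcal/mol reaction energy, between the minima at either end. The potential imitates ωB97M-V/def2-TZVPD.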